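Notes to self on a forecast and its check. The forecaster reasoned, on first seeing the two molecules, that this should be a ring closure in which both new bonds are made in one event but unevenly. Before going on with that reasoning, the structures themselves: partner A is `[O-:1][N+:8]#[C:4]c1ccccc1F`, which bears O1, C4 and N8, and partner B is `[CH2:7]=[C:5](Cl)C=O`, which bears C5 and C7. As drawn, C4-C7 forms and O1-C5 forms, and the product `O=C[C@@:5]1(Cl)[CH2:7][C:4](c2ccccc2F)=[N:8][O:1]1` contains a five-membered ring. C7 is the methylene end of the alkene. C5 is the inner carbon, which carries the chlorine and the aldehyde group. C4 carries the fluorinated aryl ring.

Now the reasoning. The forecaster argued that the aldehyde group and the chlorine both pull electron density away from the alkene, and that the conjugated carbonyl should leave the methylene end as the site most ready to accept electrons. It mistook the carbon end of the three-atom unit for its more nucleophilic terminus, which in a nitrile oxide is the oxygen. From this the forecaster inferred that the carbon-carbon contact would be the tighter of the two at the saddle point, and that the oxygen-carbon contact would still be stretched out. The forecaster thought that the two substituents on the inner carbon would push that second distance out further. The fluorine on the aryl ring was expected to matter hardly at all.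

On the energy, the forecaster reasoned that the electronic cost of such an addition should be small, but that joining two free molecules into one would add a large entropy penalty to the free energy. On the position of the saddle point, the forecaster argued that a strongly exergonic reaction with both new bonds still much longer than in the product should have its transition state close to the reactant side.

Next, what the calculation has, starting with geometry. The reacting atoms form a ring of five atoms at the saddle point, with the aldehyde carbonyl group s-cis to the reacting double bond beside it. The optimised saddle point shows C4-C7 at 2.12 Å at the transition state, against C4-C7 at 1.51 Å at the product end of the path. On that carbon-carbon distance: the blind forecast of 2.15 Å for C4-C7 at the transition state is 0.03 Å longer than the calculated value and counts as a hit. The other new bond comes out as O1-C5 at 2.47 Å, to be set beside O1-C5 at 1.40 Å at the product end of the path. The blind forecast of 2.55 Å for O1-C5 at the transition state is 0.08 Å longer than the calculated value and counts as a hit.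

How far along are the bonds in electronic terms? A convention is needed here: the charges are IAO charges and the bond orders are of Wiberg's kind, in the IAO basis, at B3LYP-D3(BJ)/def2-SVP. With that in hand, the bond order of C4-C7 at the transition state, 0.35, is larger than that of O1-C5, 0.15. Expressed as progress, on average the two forming bonds stand at 25% of their change in bond order at the transition state. The bonds that are already there have also moved: the analysis has C4-N8 with a bond order of 2.02 and C7-C5 with a bond order of 1.55. As for where the saddle point lies on the path, the blind forecast that the transition state would be early holds: the saddle point is early.

Then the energies, and again a convention to write down once: the level is ωB97M-V/def2-TZVP//B3LYP-D3(BJ)/def2-SVP in the gas phase and the energies are given in free energy (harmonic, 1 M), unless something else is named; a barrier is counted from the separated molecules. The split into distortion and interaction goes into my notes as well: the 15.8 kcal/mol of electronic energy to distort partner A, the 4.4 kcal/mol of electronic energy to distort partner B and the electronic interaction energy of -15.0 kcal/mol between them add up to the barrier of 5.2 kcal/mol in electronic energy above the separated molecules at B3LYP-D3(BJ)/def2-SVP in the gas phase. The frontier orbitals are worth a line too: the gap from the HOMO of partner A to the LUMO of partner B at B3LYP-D3(BJ)/def2-SVP, 4.2 eV, is smaller than the gap from the HOMO of partner B to the LUMO of partner A at B3LYP-D3(BJ)/def2-SVP, 5.9 eV. For the medium, going from the gas phase to the SMD (solvation model based on density) continuum model of acetonitrile at B3LYP-D3(BJ)/def2-SVP, in electronic energy, moves the barrier, counted from the separated molecules, by 0.2 kcal/mol, which counts as about the same. The thermodynamics of the step appear as a reaction energy in free energy (harmonic, 1 M) between the separate, relaxed molecules of the two sides at ωB97M-V/def2-TZVP//B3LYP-D3(BJ)/def2-SVP in the gas phase that comes to -36.3 kcal/mol.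

The functional matters for the height, which is worth remembering when quoting one value. With a hybrid functional in the triple-zeta basis the result is a barrier of 18.6 kcal/mol in free energy (harmonic, 1 M) above the separated molecules at PBE0-D3(BJ)/def2-TZVP//B3LYP-D3(BJ)/def2-SVP in the gas phase. One range-separated functional yields a barrier of 23.8 kcal/mol in free energy (harmonic, 1 M) above the separated molecules at ωB97X-D/def2-TZVP//B3LYP-D3(BJ)/def2-SVP in the gas phase. The reference value for these notes is a barrier of 22.0 kcal/mol in free energy (harmonic, 1 M) above the separated molecules at ωB97M-V/def2-TZVP//B3LYP-D3(BJ)/def2-SVP in the gas phase. Concerning the height of the barrier, the blind forecast of 23.0 kcal/mol for the barrier in free energy (harmonic, 1 M) above the separated molecules at ωB97M-V/def2-TZVP//B3LYP-D3(BJ)/def2-SVP in the gas phase lies 1.0 kcal/mol over the calculated value and counts as a hit.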